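I begin with what the forecaster could see: two drawn reactants, `C/[CH:4]=[CH:1]\O` and `[H]/[N:6]=[C:7](/C)N`, the product `C[C@@:7]1(N)[NH:6][C@H:1](O)[C@@H:4]1C`, and the list of bonds that change. It saw no length, no energy, no bond order. I keep that in mind and read the structures myself.

C1 bears the hydroxyl group and is double-bonded to C4, which bears a methyl group. N6 is double-bonded to C7, and C7 bears a methyl group and an amino group. Two new bonds close the ring. C7-C4 forms. N6-C1 forms. C1-C4 drops to a single bond. C7-N6 drops to a single bond. The reacting atoms make a ring of four. That much is plain drawing.

Now the forecast. The forecaster reasoned that joining two double bonds into a four-membered ring in one step should be costly. It reasoned that the amidine would give up its conjugation and that the enol would give up its double bond. On those reasons it expected a high barrier. The forecaster thought that the hydroxyl group would push electron density onto C4, so that C4 should be the nucleophilic end. The forecaster judged that C7 would be the electrophilic site of the amidine. It therefore expected C7-C4 to be the closer contact at the transition state, and it expected N6-C1 to be the longer one. The forecaster argued that one bond largely made beside one hardly made should give a central transition state.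

I turn to the calculation, geometry before energy. The saddle point shows lengths of 2.76 Å for C7-C4 and 1.49 Å for N6-C1 at the transition state. I need bond orders next, and a word on what they mean: the bond orders are of Wiberg's kind, in the IAO basis and the charges are IAO charges, at B3LYP-D3(BJ)/def2-SVP on the data set's geometries. The calculation gives C7-C4 with a bond order of 0.14 at the transition state and N6-C1 with a bond order of 0.89. On how far each has come: C7-C4 stands at 15% of its change in bond order, and N6-C1 stands at 87% of its change in bond order. On the two as a pair: on average the two forming bonds stand at 51% of their change in bond order. For the other two sides of the ring the calculation gives C1-C4 with a bond order of 1.17 and C7-N6 with a bond order of 1.41. The charges at the open corner of the ring are C4 with a charge of -0.52 e and C7 with a charge of 0.33 e. The calculation also gives a synchronicity of 0.30 at the transition state.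

Now I need energies, and a convention for them: what follows is electronic energy at B3LYP-D3/TZVP in the gas phase wherever nothing else is named, with each barrier counted from the separate reactants, each as the data set optimised it on its own. Bond orders and charges are ours, at B3LYP-D3(BJ)/def2-SVP on the geometries of the RGD1 data set; the energies are that set's own, at B3LYP-D3/TZVP; the set assigned the saddle point to this reaction with a trained classifier, and it reports no path followed from it at a DFT level. The calculation gives a barrier of 51.3 kcal/mol in electronic energy at B3LYP-D3/TZVP in the gas phase (above the separate reactants, each as the data set optimised it on its own). Between the two sides it gives a -3.3 kcal/mol reaction energy in electronic energy at B3LYP-D3/TZVP in the gas phase (between the molecules of the two sides, each as the data set optimised it on its own). For the way back it gives a 54.7 kcal/mol reverse barrier in electronic energy at B3LYP-D3/TZVP in the gas phase (above the product as the data set optimised it on its own).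

I go through the verdicts item by item. On the carbon-carbon contact: the blind forecast of 2.02 Å for C7-C4 at the transition state came out 0.74 Å too short. On the nitrogen-carbon contact: the forecast of 2.48 Å for N6-C1 came out 0.99 Å too long. On the height: the blind forecast of 39.0 kcal/mol for the barrier in electronic energy at B3LYP-D3/TZVP in the gas phase (above the separate reactants, each as the data set optimised it on its own) came out 12.3 kcal/mol too low. On the position of the saddle point: the blind forecast that the transition state would be central holds: this is a central transition state.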